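Start with the bonds to be made and broken, as they stand in `C/[N:8]=[N+:1](\C)[N-:5]c1ccccc1.CS[C:4]#[CH:9]>>CS[C:4]1=[CH:9][N:5](c2ccccc2)[N:1](C)[N:8]1C`.

As drawn, from left to right, this step is a 1,3-dipolar cycloaddition of an azimine to an alkyne.

Two bonds form: N8-C4 and N5-C9. No bond breaks in the drawing. The azimine `C/[N:8]=[N+:1](\C)[N-:5]c1ccccc1` is an open chain of three nitrogens, with N1 in the middle, bonded to N8 and to N5. N8 carries a methyl group and has a double bond to N1. N1 carries a methyl group of its own and a formal plus charge. N5 carries a phenyl ring and a formal minus charge. The alkyne `[CH:9]#[C:4]SC` has a triple bond between C4 and C9. C4 carries a methylthio group, attached through sulfur, and C9 carries one hydrogen. The new N8-C4 bond joins the methyl-bearing end of the chain to the sulfur-bearing carbon, and the new N5-C9 bond joins the phenyl-bearing end to the carbon with the hydrogen. N8-N1 drops to a single bond, and C4-C9 is a double bond in the product. That product, `CS[C:4]1=[CH:9][N:5](c2ccccc2)[N:1](C)[N:8]1C`, has a five-membered ring made of C4, C9, N5, N1 and N8, with the three nitrogens in a row. It carries no formal charge on any atom.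

Every structure stays as optimised in the gas phase; a solvent model changes the energy alone; every barrier here is an electronic energy at B3LYP-D3(BJ)/def2-SVP; each barrier stands above the separated molecules. From the gas phase to a conductor-like polarizable continuum model of toluene this step's barrier goes from 12.4 kcal/mol to 14.3 kcal/mol: the change of medium shifts the barrier by +1.9 kcal/mol. Across the 406 steps counted in this class, a median shift of +2.0 kcal/mol is found, and a span of +0.8 kcal/mol to +3.3 kcal/mol for eight of ten; this step, itself counted, lies within that span. If a further step of this class is in question, add 2.0 kcal/mol to the value in the gas phase, and the result estimates that step's barrier in the conductor-like model of toluene; the margin on that is 1.3 kcal/mol, the span's greatest distance from the median; the margin tells how well the one medium's barrier can stand in for the other's, nothing on the continuum model's accuracy; more than half of the median shift is margin here (1.3 kcal/mol of 2.0 kcal/mol): the direction carries to a further step, the size much less so. With this step's own numbers the rule reads 12.4 kcal/mol plus 2.0 kcal/mol, or 14.4 kcal/mol; the barrier computed in the conductor-like model of toluene is 14.3 kcal/mol, so that 0.1 kcal/mol lies between the two, inside the margin; the barrier in the gas phase, left as it is, lies 1.9 kcal/mol from the value computed in the conductor-like model of toluene.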